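Question: for `C/[N:2]=N/N.C[CH:5](O)[OH:1]>>C[CH2:5]O.C/[N+:2](=N/N)[O-:1]`, how high is the barrier, how long are O1-N2 and C5-H1 at the transition state, and where between the two sides does that transition state stand?

The forecaster pictured the step as a handing over of oxygen inside a small cyclic arrangement of the reacting atoms. The drawn structures give the frame for that thought. The reactants are `C/[N:2]=N/N` and `C[CH:5](O)[OH:1]`, the products `C[CH2:5]O` and `C/[N+:2]([O-:1])=N/N`. In the reactant O1 is a hydroxyl oxygen on C5 and carries H1, and N2 is the nitrogen that bears the methyl group. In the products O1 sits on N2 with formal charges on both atoms, and the former H1 sits on C5. Four bonds differ between the two sides. O1-N2 forms. C5-H1 forms. O1-H1 breaks. C5-O1 breaks.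

The forecaster reasoned that a shift of hydrogen from oxygen to the neighbouring carbon should be costly in itself. It reasoned that the carbon would accept the hydrogen poorly, since the remaining hydroxyl group was thought to keep donating to it. The forecaster judged the nitrogen a reasonable taker of oxygen, but it thought that a hydroxyl oxygen would give the donor side no help. The forecaster argued that the bonds given up should outweigh the bonds won in strength. From this balance it expected a step that costs energy and a transition state that would be late. It therefore expected a very high barrier. It also expected the forming bond from carbon to hydrogen to be fairly short already and the forming bond from nitrogen to oxygen to be advanced.

Now the calculation, geometry before energy. At the saddle point it gives 1.97 Å for O1-N2 and 1.31 Å for C5-H1 and 1.14 Å for O1-H1 and 2.18 Å for C5-O1 at the transition state. A word on terms comes next: by bond order is meant the Wiberg bond order in the IAO basis, by charge the IAO charge, at B3LYP-D3(BJ)/def2-SVP on the data set's geometries. For the two forming bonds, the bond order of O1-N2 at the transition state, 0.34, is smaller than that of C5-H1, 0.41. For the two breaking bonds, the bond order of C5-O1 at the transition state, 0.33, is smaller than that of O1-H1, 0.49. On how far each forming bond has come: O1-N2 stands at 27% of its change in bond order at the transition state, and C5-H1 stands at 43% of its change in bond order. On the breaking bonds: O1-H1 stands at 43% of its change in bond order, and C5-O1 stands at 66% of its change in bond order. Among the bonds at carbon, C5-O1 is further along than C5-H1 at the transition state. Over the whole set, on average the four forming and breaking bonds stand at 45% of their change in bond order at the transition state. The calculation also gives a synchronicity of 0.84 at the transition state. The charges it finds are O1 with a charge of -0.64 e at the transition state and C5 with a charge of 0.09 e.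

The energies need a convention: unless something else is named, an energy here is an electronic energy at B3LYP-D3/TZVP in the gas phase, and a barrier is counted from the separate reactants, each as the data set optimised it on its own. The energies are the RGD1 data set's own, at B3LYP-D3/TZVP; the set assigned the saddle point to this reaction with a trained classifier and reports no path followed from it at a DFT level; bond orders and charges are ours, at B3LYP-D3(BJ)/def2-SVP on the data set's geometries. For the forward direction the calculation gives a barrier of 84.3 kcal/mol in electronic energy at B3LYP-D3/TZVP in the gas phase (above the separate reactants, each as the data set optimised it on its own). Between the two sides it gives a reaction energy of 26.0 kcal/mol in electronic energy at B3LYP-D3/TZVP in the gas phase (between the molecules of the two sides, each as the data set optimised it on its own). For the back reaction it gives a 58.3 kcal/mol reverse barrier in electronic energy at B3LYP-D3/TZVP in the gas phase (above the separate products, each as the data set optimised it on its own).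

The verdicts follow, item by item. On the height: the blind forecast of 68.0 kcal/mol for the barrier in electronic energy at B3LYP-D3/TZVP in the gas phase (above the separate reactants, each as the data set optimised it on its own) came out 16.3 kcal/mol too low. On the place of the saddle point between the two sides: the blind forecast that the transition state would be late does not hold: the transition state is central. On the bond between oxygen and nitrogen: the blind forecast of 1.80 Å for O1-N2 at the transition state came out 0.17 Å too short. On the bond between carbon and hydrogen: the forecast of 1.35 Å for C5-H1 came out 0.04 Å too long, which counts as a hit.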